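Begin at the reactant end of the path, where every bond in both molecules is still as drawn on the left of this arrow: `COC(=O)[C:5](C#N)=[N+:2]=[N-:3].C[C:7]#[C:4]Br>>COC(=O)[C@:5]1(C#N)[N:2]=[N:3][C:4](Br)=[C:7]1C`. As drawn, from left to right, this step is a 1,3-dipolar cycloaddition of a diazo compound to an alkyne.

What do you have in front of you at this end? Two molecules. The one on the left, `COC(=O)[C:5](C#N)=[N+:2]=[N-:3]`, has a carbon, C5, joined by a double bond to N2, and N2 is joined in turn to N3. Look at the formal charges: plus on N2, minus on N3. C5 carries two groups as well, a methyl ester group and a cyano group. The other molecule, `C[C:7]#[C:4]Br`, has a triple bond between C7 and C4. C7 carries a methyl group, and C4 carries a bromine atom.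

Now, which atoms meet? Read that off the product, `COC(=O)[C@:5]1(C#N)[N:2]=[N:3][C:4](Br)=[C:7]1C`. C5 is bonded to C7 there, so C5-C7 forms. N3 is bonded to C4 there, so N3-C4 forms. That makes two new bonds, one at each end of the diazo unit. Walk around the product and you pass C5, N2, N3, C4 and C7, then come back to C5: a five-membered ring, closed by those two bonds.

What happens to the bonds that were already there? C5-N2 drops to a single bond. C7-C4, triple on the left, stands as a double bond in the ring on the right. The formal charges on N2 and N3 are gone from the drawn product.

And the groups? Each stays on its own atom. C5 keeps the ester and the cyano group, and with C7 and N2 as its other neighbours it now has four different substituents: it is a stereocentre, drawn with one configuration. C7 keeps its methyl group and stands between C5 and C4. C4 keeps its bromine and stands between C7 and N3. Put the new bonds and the groups side by side, then. C5-C7 joins the carbon bearing the ester and cyano groups to the carbon bearing the methyl group. N3-C4 joins the end nitrogen to the carbon bearing bromine.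

Energies are electronic, at B3LYP-D3(BJ)/def2-SVP in the gas phase, counted from the complex of the two partners; how far a bond has come means the share made of its change in Wiberg bond order between the path's two ends. This step's barrier is 25.5 kcal/mol and its reaction energy -33.8 kcal/mol. The saddle point in numbers: C5-C7 2.35 Å (bond order 0.24) and N3-C4 2.14 Å (bond order 0.32). The 233 steps of its class, computed alike, have a median of 27% for how far the two forming bonds have come at the saddle point, and eight of ten lie between 23% and 30%; here it is 27% on the mean: this step lies inside that span. Up to a reaction energy of -44.0 kcal/mol, their median, these steps make up the more downhill half, with saddle points at a median of 25%; the other half at 28%: in this class the bonds have come less far at the saddle points of the more downhill steps; this step is of the less downhill half. Beside two other classes computed alike, from the most downhill on, each with its median reaction energy and the median of how far the bonds have come at its saddle points: this step's own class, 233 steps: -44.0 kcal/mol, 27%; 251 steps of the kind a [2+2] cycloaddition of two ketenes to a 4-alkylidene beta-lactone (the diketene type): -30.8 kcal/mol, 33%; 128 steps of the kind a loss of dihydrogen from a five-membered ring (a 1,4-elimination across the ring): +10.1 kcal/mol, 47%. In this step's class the bonds have come within 4 points of the class's median in eight of ten or more of the steps: so much to allow for on a next step of the class; less far the more downhill that next step is.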